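The molecule is an allyl vinyl ether: a butenyl group with a terminal methyl is tied through its methylene carbon to an oxygen, and that oxygen carries a vinyl group ending in a trifluoromethyl substituent. The product is an aldehyde with a vinyl group.

`C/[CH:1]=[CH:9]/[CH2:3][O:5]/[CH:4]=[CH:8]\C(F)(F)F>>C[C@@H:1]([CH:9]=[CH2:3])[C@@H:8](C(F)(F)F)[CH:4]=[O:5]`

One bond forms, C8-C1, and one bond breaks, O5-C3; the reacting atoms make a ring of six atoms at the transition state, of boat shape.

The IAO charges on the labelled atoms, at B3LYP-D3(BJ)/def2-SVP, in e, each at the reactant end of the path, at the transition state and at the product end: C8 -0.32, -0.29, -0.20; C4 0.11, 0.18, 0.27; O5 -0.31, -0.43, -0.35; C3 -0.05, -0.12, -0.28; C9 -0.17, -0.17, -0.13; C1 -0.10, -0.03, -0.08.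

O5 is the ether oxygen of the drawing, placed between the allylic methylene carbon C3 and the vinyl carbon C4, and it ends as the oxygen of the aldehyde group. According to the calculation, the largest shift toward negative charge among the labelled atoms on the way to the transition state is O5's: 0.12 e.

Bond by bond, the Wiberg order (IAO basis, at B3LYP-D3(BJ)/def2-SVP) at the reactant end of the path, the transition state, the product end: C8-C1 0.00, 0.25, 0.95; O5-C3 0.90, 0.31, 0.00; C4-O5 1.15, 1.49, 1.95; C3-C9 1.03, 1.47, 1.97; C8-C4 1.75, 1.44, 0.95; C9-C1 1.91, 1.48, 1.01.

O5-C3 is the bond from the ether oxygen to the allylic methylene carbon, whereas C8-C1 joins the vinyl carbon that bears the trifluoromethyl group to the alkene carbon that bears the methyl group. In the computed bond orders, of the bonds that form or break, O5-C3, which breaks, has come furthest at the transition state, 66% of its change in bond order, and C8-C1, which forms, least, 27%.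

Over the bonds that form or break (C8-C1 and O5-C3), and not over those that only change their order, the synchronicity at the transition state comes to 0.57; at 1 all of them would have gone through the same share of their change in bond order.

Reactant end of the path, transition state, product end: in that order, the sum of the Wiberg orders of the changing bonds that end at one atom: O5 (O5-C3 and C4-O5): 2.05, 1.80, 1.95, the transition state's the lowest of the three.

For the passage of the allyl vinyl ether through the boat-shaped ring of six atoms, the calculation gives a barrier in electronic energy above the reactant at its lowest located minimum at ωB97M-V/def2-TZVP//B3LYP-D3(BJ)/def2-SVP in the gas phase that comes to 34.2 kcal/mol.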